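Take nothing on trust except the drawing: `Brc1ccc(S[C:4]([O:9][CH2:8][CH:6]=[CH2:3])=[S:7])cc1>>Brc1ccc(S[C:4](=[O:9])[S:7][CH2:3][CH:6]=[CH2:8])cc1`. C4 carries three heteroatoms: O9, the doubly bonded S7, and a sulfur that bears the para-bromophenyl ring. O9 in turn carries the three-carbon chain C8, C6, C3, with a methylene at C8 and a double bond between C6 and C3. On the right of the arrow the same chain is joined to S7 through C3, and its double bond stands between C6 and C8. S7-C3 forms and O9-C8 breaks. C4-O9 rises to a double bond while S7-C4 drops to a single bond; C8-C6 rises to a double bond while C6-C3 drops to a single bond.

As drawn, from left to right, this step is a concerted [3,3] rearrangement of an O-allylic thiono compound to the S-allylic thiolo compound.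

From these structures one would expect no intermediate and a single transition state. The forecaster pictured bond making and bond breaking in one stage around a ring of O9, C8, C6, C3, S7 and C4. The forecaster reasoned that the weak, polarized O9-C8 would change before S7-C3. The forecaster argued that swapping a carbon-sulfur double bond for a carbon-oxygen one should release energy. It concluded that the transition state should therefore stand early. The forecaster judged that a boat arrangement of these six atoms would put the barrier above that of a chair.

Now the calculation takes over. Throughout, energies are given in electronic energy at B3LYP-D3(BJ)/def2-SVP in the gas phase, unless something else is named, and a barrier is counted from the minimum at the reactant end of the path. In the same way, by bond order is meant the Wiberg bond order in the IAO basis, by charge the IAO charge.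

How long are S7-C3 and O9-C8 on the way up, and what energy do the atoms carry there? 4% into the stretch of the path in which the bonds change, the electronic energy at B3LYP-D3(BJ)/def2-SVP in the gas phase stands at 15.0 kcal/mol above the minimum at the reactant end of the path; S7-C3 is 2.80 Å long (bond order 0.06), O9-C8 is 1.52 Å long (0.82).

Where, on that stretch, does the transition state lie? The transition state lies at 35% of the stretch of the path in which the bonds change.

And at that saddle point, which bond has moved further, O9-C8 or S7-C3? At the transition state, O9-C8 is further along than S7-C3. The blind forecast that the transition state would be early does not hold: the two forming and breaking bonds have made 41% of their change in bond order at the transition state, on average: by that measure (under 40% early, over 60% late) it is central; where it lies on the way, in per cent of the stretch, is another measure.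

Do O9-C8 and S7-C3 change in step, or one after the other? O9-C8 reaches half of its change at 34% of the stretch of the path in which the bonds change, and S7-C3 reaches half of its change at 50% of that stretch. The blind forecast that O9-C8 would change before S7-C3 along the path has the numbers leaning its way: they put O9-C8 ahead, though not by enough on every measure for a firm call. The forecast that the path would run in one stage holds: along the path the bonds change in one stage.

How high is the climb to that saddle point? The calculation gives a 30.2 kcal/mol barrier in electronic energy above the minimum at the reactant end of the path at ωB97M-V/def2-TZVP//B3LYP-D3(BJ)/def2-SVP in the gas phase. Beside it stands a 24.9 kcal/mol barrier in electronic energy above the minimum at the reactant end of the path at B3LYP-D3(BJ)/def2-SVP in the gas phase. The blind forecast of 28.0 kcal/mol for the barrier in electronic energy above the minimum at the reactant end of the path at B3LYP-D3(BJ)/def2-SVP in the gas phase came out 3.1 kcal/mol too high.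

What has become of O9-C8 and S7-C3 further on? 49% into the stretch of the path in which the bonds change, the electronic energy at B3LYP-D3(BJ)/def2-SVP in the gas phase stands at 22.9 kcal/mol above the minimum at the reactant end of the path; S7-C3 is 2.49 Å long (bond order 0.47), O9-C8 is 2.06 Å long (0.24). The point at 49% of that stretch is not the path's end: its energy stands 36.8 kcal/mol above the minimum at the product end of the path. The calculation finds a -13.9 kcal/mol reaction energy in electronic energy between the minima at the two ends of the path at B3LYP-D3(BJ)/def2-SVP in the gas phase.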